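`O=[N+]([O-])c1cccc([C@:9]23[CH:4]=[CH:11][C@H:8]([CH:1]=[CH:2]2)[CH2:5][CH2:6]3)c1`

What does this nitro-substituted bicyclooctadiene turn into, and which of its bonds change?

Let us begin at the two bridgeheads, C9 and C8, which the drawing joins by three two-carbon bridges. C9 bears a phenyl ring and no hydrogen, and that ring carries a nitro group meta to its link with C9. The nitro nitrogen has a formal positive charge, and one of its oxygens has a formal negative charge. C8 bears one hydrogen. Next to C9 stand C4, C2 and C6, and next to C8 stand C11, C1 and C5. C5 and C6 are methylene carbons, while C4, C11, C1 and C2 are alkene carbons with one hydrogen each.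

The step as drawn is `O=[N+]([O-])c1cccc([C@:9]23[CH:4]=[CH:11][C@H:8]([CH:1]=[CH:2]2)[CH2:5][CH2:6]3)c1>>O=[N+]([O-])c1cccc(-[c:9]2[cH:4][cH:11][cH:8][cH:1][cH:2]2)c1.[CH2:5]=[CH2:6]`.

The step drawn here, read from left to right, is a retro-Diels-Alder loss of an alkene from a bicyclooctadiene to an arene.

The left side holds one molecule, the nitrophenyl-substituted bicycle, and the right side holds two: meta-nitrobiphenyl and ethene. Two bonds break, C9-C6 and C8-C5. No new pair of atoms is bonded on the product side. C5-C6 rises to a double bond, the one carbon-carbon bond of ethene, and each of its carbons bears two hydrogens. C9, C4, C11, C8, C1 and C2 make up the new benzene ring, with the nitrophenyl ring on C9 and one hydrogen on each of the other five carbons. C4-C11 and C1-C2, drawn double on the left, and C9-C4, C9-C2, C11-C8 and C8-C1, drawn single there, are all bonds of that ring on the right.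

A reaction energy is the difference between the separate, relaxed molecules of the two sides; one set of geometries, optimised at B3LYP-D3(BJ)/def2-SVP, serves both levels; the energies are electronic, in the gas phase.

The reaction energy of this step is -6.6 kcal/mol at B3LYP-D3(BJ)/def2-SVP, -12.6 kcal/mol at B3LYP-D3(BJ)/def2-TZVP: the reaction energy shifts by -6.0 kcal/mol.

For this class (149 counted steps), the median shift is -6.1 kcal/mol and eight of ten fall between -6.6 kcal/mol and -5.8 kcal/mol; this step is among those counted and lies inside that span.

For a further step in this class, its reaction energy at B3LYP-D3(BJ)/def2-SVP less 6.1 kcal/mol stands for the one at B3LYP-D3(BJ)/def2-TZVP; 0.5 kcal/mol is the margin (how far that span reaches from its median); such a margin covers the move from one level to the other and says nothing of the error left at the second.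

This step by the rule: -6.6 kcal/mol less 6.1 kcal/mol comes to -12.7 kcal/mol; the value computed at B3LYP-D3(BJ)/def2-TZVP is -12.6 kcal/mol, a gap of 0.1 kcal/mol, inside the margin. On the same geometries the more reliable ωB97M-V/def2-TZVP gives this step a reaction energy of -1.4 kcal/mol.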